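`C/[C:6](C1OCCO1)=[S+:8]\[O-:3].FC(F)(F)[C:1]#[CH:2]>>C[C@@:6]1(C2OCCO2)[S:8][O:3][C:1](C(F)(F)F)=[CH:2]1`

`C/[C:6](c1ccc(Br)cc1)=[S+:8]\[O-:3].FC(F)(F)[C:1]#[CH:2]>>C[C@:6]1(c2ccc(Br)cc2)[S:8][O:3][C:1](C(F)(F)F)=[CH:2]1`

The pair shown is made of two reactions of a single class: from left to right as drawn, a 1,3-dipolar cycloaddition of a sulfine (a thiocarbonyl oxide) to an alkyne each time.

Common to the 1,3-dioxolan-2-yl member and the 4-bromophenyl member: the alkyne, with its trifluoromethyl group on C1 and its hydrogen on C2, and the sulfine core, where C6 is double-bonded to S8, S8 carries O3, and a methyl group sits on C6. Formal charges on the left: plus on S8, minus on O3. Each left-hand side is two separate molecules; each right-hand side is one molecule, with a five-membered ring running C6, S8, O3, C1, C2 and back to C6. Two bonds are new on the right: C6-C2 forms and O3-C1 forms. As drawn, nothing is cut apart: C6-S8 drops to a single bond, C2-C1 drops from a triple to a double bond, and the formal charges on S8 and O3 are gone. C6 ends up with four neighbours: methyl, the varied group, S8 and C2. Now the one change. In the 1,3-dioxolan-2-yl member, C6 carries a saturated five-membered ring with two oxygens, attached through the carbon between those oxygens. In the 4-bromophenyl member, C6 carries a benzene ring, attached through the carbon opposite the bromine. On both sides of both reactions the varied group is bonded directly to C6, an atom whose bonds change; the bromine is further off, across the ring.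

Structures are not part of the comparison: reactants and products are those optimised at B3LYP-D3(BJ)/def2-SVP for both levels; only the level changes; the reaction energies stay electronic and in the gas phase; reaction energies are ranked with their signs, the more negative being the lower, and not ranked at 1.0 kcal/mol or less apart; for both members the reaction energy is taken between the separate, relaxed molecules of the two sides, right-hand side less left-hand side.

The 1,3-dioxolan-2-yl member's reaction energy at B3LYP-D3(BJ)/def2-SVP amounts to -68.2 kcal/mol, the 4-bromophenyl member's to -60.6 kcal/mol: the 1,3-dioxolan-2-yl member is lower in reaction energy by 7.6 kcal/mol.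

At B3LYP-D3(BJ)/def2-TZVP, -49.3 kcal/mol is computed as the reaction energy of the 1,3-dioxolan-2-yl member, -43.1 kcal/mol as that of the 4-bromophenyl member: a difference of 6.2 kcal/mol, and the 1,3-dioxolan-2-yl member lies lower.

The difference, the 4-bromophenyl member's reaction energy less the 1,3-dioxolan-2-yl member's, is itself a reaction energy: that of a formal exchange, the 4-bromophenyl member's reaction run forwards and the 1,3-dioxolan-2-yl member's run backwards.

On going from B3LYP-D3(BJ)/def2-SVP to B3LYP-D3(BJ)/def2-TZVP the reaction energy of the 1,3-dioxolan-2-yl member shifts by +18.9 kcal/mol, the one of the 4-bromophenyl member by +17.5 kcal/mol; with its sign, the difference is +7.6 kcal/mol before and +6.2 kcal/mol after the change, 1.4 kcal/mol apart.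

For this class the count runs over 566 pairs, which draw on 461 reactions: 0.6 kcal/mol is the median size of a difference's change, 18.9 kcal/mol that of a reaction energy's shift; in eight pairs out of ten the change is 1.3 kcal/mol or less; for the 435 pairs that can be ranked at B3LYP-D3(BJ)/def2-SVP, the ranking at B3LYP-D3(BJ)/def2-TZVP is the same in 389, reversed in none and too close to call in 46; this pair is part of that count.

Given a further pair from this class, the difference at B3LYP-D3(BJ)/def2-SVP is kept as the estimate at B3LYP-D3(BJ)/def2-TZVP, with 1.3 kcal/mol either way covering eight cases out of ten; the ranking is kept in 389 of 435 ranked pairs; single reaction energies are shifted at least twice as much, 18.9 kcal/mol against 0.6 kcal/mol in the median; the accuracy of either level is not what these counts test.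

This pair's own difference changes by 1.4 kcal/mol between the two settings, outside the rule's 1.3 kcal/mol; the 1,3-dioxolan-2-yl member stays the lower member, at B3LYP-D3(BJ)/def2-SVP and at B3LYP-D3(BJ)/def2-TZVP.

How often such an estimate holds was counted on some computed cases of the class; for further cases it may hold less often.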